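Read from `Cl[C:9]#[N+:6][N-:8]c1ccccc1.O=C[CH:5]=[CH2:7]>>O=C[C@@H:5]1[N:8](c2ccccc2)[N:6]=[C:9](Cl)[CH2:7]1`, two bonds have to be made, C9-C7 and N8-C5, while the double bond C7-C5 drops to a single bond. As drawn, from left to right, this step is a 1,3-dipolar cycloaddition of a nitrile imine to an alkene. The nitrile imine is `Cl[C:9]#[N+:6][N-:8]c1ccccc1`. Its reacting chain runs from C9 through N6 to N8: C9 bears a chlorine atom and is drawn with a triple bond to N6, N6 carries the formal positive charge, and N8 carries the formal negative charge and a phenyl group. The alkene is `[CH2:7]=[CH:5]C=O`, propenal. Its C5 bears the formyl group and one hydrogen, and its C7 is a methylene end with two hydrogens. The labels pair the ends of the two molecules. C9, the chlorine-bearing carbon, meets the methylene end C7, and C9-C7 forms. N8, the phenyl-bearing nitrogen, meets the formyl-bearing carbon C5, and N8-C5 forms. N6 stays bonded to C9 and to N8 and takes part in neither new bond. No bond breaks outright: the carbon-nitrogen triple bond of the chain is drawn as a double bond in the product, and both formal charges are gone. The product `O=C[C@H:5]1[CH2:7][C:9](Cl)=[N:6][N:8]1c1ccccc1` is a neutral five-membered ring closed by the two new bonds, with the chlorine on the doubly bonded C9, the phenyl group on N8, and at C5 a stereocentre that bears the formyl group. Geometries from B3LYP-D3(BJ)/def2-SVP; on them electronic energies in the gas phase, barriers from the complex of the two partners. From the separated molecules this step's barrier at B3LYP/def2-SVP reads 1.5 kcal/mol; they first bind to a complex 1.4 kcal/mol below them, and from that complex the barriers here are counted. One caution: in a basis of this size each partner borrows the other's basis functions once the two are close, which lowers the complex and the transition state by a few kcal/mol against the separated molecules (basis-set superposition). Between B3LYP/def2-SVP and B3LYP-D3(BJ)/def2-SVP this step's barrier moves by -1.4 kcal/mol: from 2.9 kcal/mol to 1.5 kcal/mol. In its class, 285 steps computed alike, the same change comes to -2.2 kcal/mol in the median and to between -3.2 kcal/mol and -1.2 kcal/mol in eight of ten: this step lies inside that span. What to allow for on a next step of this class computed alike: 1.0 kcal/mol around the barrier at B3LYP/def2-SVP with the class's median added, as in eight of ten or more of these steps. On this step itself 2.9 kcal/mol with the median added gives 0.7 kcal/mol, 0.8 kcal/mol from the 1.5 kcal/mol at B3LYP-D3(BJ)/def2-SVP: within that allowance; without the median added the miss is 1.4 kcal/mol; this step is itself among the 285 steps counted.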